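`[CH2:8]=[N+:4]=[N-:3].CC(=O)OC[C:6]1=[CH:5]CCCC1`

Let us start with the ring on the board. C5 and C6 share the double bond of a six-membered ring. C6 carries the acetoxymethyl group and a ring carbon, and C5 carries a hydrogen and a ring carbon. The whole step, with its labels, reads `[CH2:8]=[N+:4]=[N-:3].CC(=O)OC[C:6]1=[CH:5]CCCC1>>CC(=O)OC[C@:6]12CCCC[C@H:5]1[CH2:8][N:4]=[N:3]2`. As drawn, from left to right, this step is a 1,3-dipolar cycloaddition of a diazo compound to an alkene. C8-C5 and N3-C6 are the new bonds, and they close a five-membered ring through C5, C6, N3, N4 and C8. C5-C6 and C8-N4 each drop to a single bond.

How high should the climb be? The forecaster reasoned that an ester group one carbon removed from the alkene would bring no electronic activation. It thought that an electron-rich alkene would pair poorly with the nucleophilic dipole and that a bond to a carbon becoming quaternary would cost extra. From the structures the forecaster expected a barrier above that of a simple terminal alkene. The forecaster judged that trading two pi bonds for two sigma bonds would make the step strongly downhill. It expected the quaternary C6 and the cis ring fusion to trim that energy relative to an unsubstituted olefin.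

Now we put heights on the board. The level is ωB97M-V/def2-TZVP//B3LYP-D3(BJ)/def2-SVP in the gas phase, the energies are given in electronic energy and a barrier is counted from the separated molecules, unless something else is named. For the saddle point the calculation gives an 18.3 kcal/mol barrier in electronic energy above the separated molecules at ωB97M-V/def2-TZVP//B3LYP-D3(BJ)/def2-SVP in the gas phase. On that height, the blind forecast of 22.0 kcal/mol for the barrier in electronic energy above the separated molecules at ωB97M-V/def2-TZVP//B3LYP-D3(BJ)/def2-SVP in the gas phase lies 3.7 kcal/mol over the calculated value.

So far we have the bare electronic energy, and the same saddle point carries other numbers. With zero-point energy we write down a 20.2 kcal/mol barrier in electronic energy with zero-point energy above the separated molecules at ωB97M-V/def2-TZVP//B3LYP-D3(BJ)/def2-SVP in the gas phase. Enthalpy gives us a 19.4 kcal/mol barrier in enthalpy above the separated molecules at ωB97M-V/def2-TZVP//B3LYP-D3(BJ)/def2-SVP in the gas phase. Free energy brings a 32.1 kcal/mol barrier in free energy (harmonic, 1 atm) above the separated molecules at ωB97M-V/def2-TZVP//B3LYP-D3(BJ)/def2-SVP in the gas phase.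

The treatment of low modes after Grimme gives each vibration an entropy between that of a harmonic oscillator and that of a free rotor, closer to the rotor the softer the vibration, while zero-point energy and enthalpy stay harmonic. With that treatment we have a 32.4 kcal/mol barrier in free energy (low modes after Grimme, 1 atm) above the separated molecules at ωB97M-V/def2-TZVP//B3LYP-D3(BJ)/def2-SVP in the gas phase. The standard state is our last switch, and the two entries are a 30.2 kcal/mol barrier in free energy (harmonic, 1 M) above the separated molecules at ωB97M-V/def2-TZVP//B3LYP-D3(BJ)/def2-SVP in the gas phase and a 30.5 kcal/mol barrier in free energy (low modes after Grimme, 1 M) above the separated molecules at ωB97M-V/def2-TZVP//B3LYP-D3(BJ)/def2-SVP in the gas phase.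

Next we ask where the count begins, since the two partners can also start from a complex. From that complex the calculation has a 22.2 kcal/mol barrier in electronic energy above the complex of the two partners at ωB97M-V/def2-TZVP//B3LYP-D3(BJ)/def2-SVP in the gas phase. The same zero carries a 26.4 kcal/mol barrier in free energy (harmonic, 1 atm) above the complex of the two partners at ωB97M-V/def2-TZVP//B3LYP-D3(BJ)/def2-SVP in the gas phase.

Where does the step lead? The step delivers a reaction energy of -37.5 kcal/mol in electronic energy between the separate, relaxed molecules of the two sides at ωB97M-V/def2-TZVP//B3LYP-D3(BJ)/def2-SVP in the gas phase. The blind forecast of -33.0 kcal/mol for the reaction energy in electronic energy between the separate, relaxed molecules of the two sides at ωB97M-V/def2-TZVP//B3LYP-D3(BJ)/def2-SVP in the gas phase lies 4.5 kcal/mol over the calculated value. The path shows a reaction energy of -33.6 kcal/mol in electronic energy between the minima at the two ends of the path at ωB97M-V/def2-TZVP//B3LYP-D3(BJ)/def2-SVP in the gas phase. We also note a reaction energy of -27.3 kcal/mol in electronic energy between the minima at the two ends of the path at B3LYP-D3(BJ)/def2-SVP in the gas phase.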